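I start with the two molecules as drawn. The diene is `Cl/[CH:3]=[CH:4]/[CH:5]=[CH2:8]`. It carries a chlorine on C3, and its other end, C8, is a plain methylene. Between them sit C4 and C5, each with one hydrogen. The alkene is `COC(=O)[C:2](Cl)=[CH2:7]`. Here C2 bears both a chlorine and the methyl ester group, while C7 is an unsubstituted methylene end.

Now the product, `COC(=O)[C@@:2]1(Cl)[C@H:3](Cl)[CH:4]=[CH:5][CH2:8][CH2:7]1`. I trace the ring. C2 is bonded to C3, and C7 is bonded to C8. So two new bonds form: C3-C2 and C8-C7. The two chlorine-bearing carbons end up as neighbours. The two methylene ends meet each other.

What happens to the rest? C8-C5 drops to a single bond. C4-C3 drops to a single bond. C7-C2 drops to a single bond. C5-C4 rises to a double bond. That makes six bonds that change, and I have them all.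

At the saddle point the reacting atoms form a ring of six atoms. The diene is s-cis there, and the approach is exo. The geometries of the saddle point and of the minima on both sides were optimised at B3LYP-D3(BJ)/def2-SVP. Every other level is a single point on those geometries.

My questions are plain. How high is the barrier at the geometry's own level? What does each other level give for it? By how much does each one differ from the geometry's own level?

I fix the convention before any energy: unless something else is named, an energy here is an electronic energy at B3LYP-D3(BJ)/def2-SVP in the gas phase, and a barrier is counted from the separated molecules.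

Barriers come next, and I want them side by side. In the calculation, with the saddle point and the minima on both sides kept as optimised at B3LYP-D3(BJ)/def2-SVP, the barrier in electronic energy above the separated molecules in the gas phase comes to 8.2 kcal/mol at B3LYP-D3(BJ)/def2-SVP, 20.6 kcal/mol at B3LYP/6-31G(d), 9.0 kcal/mol at B3LYP-D3(BJ)/6-31G(d), 12.7 kcal/mol at M06-2X/6-311+G(d,p), 6.7 kcal/mol at PBE0-D3(BJ)/def2-SVP and 10.2 kcal/mol at PBE0-D3(BJ)/def2-TZVP.

Now the reaction energies, in the same order of levels. The geometry's own level yields a reaction energy of -47.6 kcal/mol in electronic energy between the separate, relaxed molecules of the two sides at B3LYP-D3(BJ)/def2-SVP in the gas phase. Next I note a reaction energy of -35.4 kcal/mol in electronic energy between the separate, relaxed molecules of the two sides at B3LYP/6-31G(d)//B3LYP-D3(BJ)/def2-SVP in the gas phase. With the dispersion-corrected variant there is a reaction energy of -46.6 kcal/mol in electronic energy between the separate, relaxed molecules of the two sides at B3LYP-D3(BJ)/6-31G(d)//B3LYP-D3(BJ)/def2-SVP in the gas phase. Then comes a reaction energy of -49.3 kcal/mol in electronic energy between the separate, relaxed molecules of the two sides at M06-2X/6-311+G(d,p)//B3LYP-D3(BJ)/def2-SVP in the gas phase. The fifth entry is a reaction energy of -56.6 kcal/mol in electronic energy between the separate, relaxed molecules of the two sides at PBE0-D3(BJ)/def2-SVP//B3LYP-D3(BJ)/def2-SVP in the gas phase. The sixth is a reaction energy of -48.5 kcal/mol in electronic energy between the separate, relaxed molecules of the two sides at PBE0-D3(BJ)/def2-TZVP//B3LYP-D3(BJ)/def2-SVP in the gas phase.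

Now the shifts of the barrier, level by level. Set against B3LYP-D3(BJ)/def2-SVP, B3LYP/6-31G(d)//B3LYP-D3(BJ)/def2-SVP raises the barrier, counted from the separated molecules, by 12.4 kcal/mol, both in electronic energy in the gas phase. Set against B3LYP-D3(BJ)/def2-SVP, B3LYP-D3(BJ)/6-31G(d)//B3LYP-D3(BJ)/def2-SVP moves the barrier, counted from the separated molecules, by 0.8 kcal/mol, which counts as about the same, both in electronic energy in the gas phase. Set against B3LYP-D3(BJ)/def2-SVP, M06-2X/6-311+G(d,p)//B3LYP-D3(BJ)/def2-SVP raises the barrier, counted from the separated molecules, by 4.5 kcal/mol, both in electronic energy in the gas phase. Set against B3LYP-D3(BJ)/def2-SVP, PBE0-D3(BJ)/def2-SVP//B3LYP-D3(BJ)/def2-SVP lowers the barrier, counted from the separated molecules, by 1.5 kcal/mol, both in electronic energy in the gas phase. Set against B3LYP-D3(BJ)/def2-SVP, PBE0-D3(BJ)/def2-TZVP//B3LYP-D3(BJ)/def2-SVP raises the barrier, counted from the separated molecules, by 2.0 kcal/mol, both in electronic energy in the gas phase.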